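Student: How high is the barrier for splitting this enol amide into an ynamine and carbamic acid, and what does the transition state look like?

Let me begin with what a forecaster could see, and what stayed hidden. Somebody was shown only the drawn structures, the list of bonds that change, and the kind of number that was wanted. The reactant is `C/[C:5]([OH:4])=[C:8](\N)[C:2](N)=O`. The products are `C[C:5]#[C:8]N` and `N[C:2](=O)[OH:4]`. No energy, no length and no charge from any calculation was on the forecaster's desk.

The drawings alone say this. C5 carries a methyl group and the hydroxyl oxygen O4. C8 carries an amino group and the amide carbon C2. In the step, C2-O4 forms, C2-C8 breaks and C5-O4 breaks. The double bond drawn between C8 and C5 is drawn as a triple bond in the product. The four atoms C5, O4, C2 and C8 are the ones that react.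

From there the forecaster reasoned that O4 would swing across to C2 through a four-centre arrangement. It reasoned that such an arrangement should be geometrically awkward, so that the barrier should be high. The forecaster thought that the amino group on C8 would ease the making of the ynamine, and that the amino group on C2 would steady the carbamic acid fragment. The forecaster argued that these helps would temper the cost. It expected the reaction to cost energy overall, and it expected this to push the transition state toward the product side. The new C2-O4 bond was expected to be advanced yet still long at that point. The breaking C5-O4 bond was expected to be stretched considerably.

Now to the calculation, starting with geometry. The optimised saddle point does have the reacting atoms in a ring of four atoms. For the new bond to oxygen, the optimised structure has a C2-O4 distance of 1.55 Å at the transition state, on the way to a C2-O4 distance of 1.35 Å at the product end of the path. On this length, the blind forecast of 1.85 Å for C2-O4 at the transition state is 0.30 Å longer than the calculated value.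

The old bond from oxygen to the enol carbon starts with a C5-O4 distance of 1.32 Å at the reactant end of the path, and the saddle point shows a C5-O4 distance of 2.07 Å at the transition state. The forecast of 1.80 Å for C5-O4 is 0.27 Å shorter than the calculated value.

The third bond, the one between the two carbon atoms, goes from a C2-C8 distance of 1.47 Å at the reactant end of the path to a C2-C8 distance of 1.73 Å at the transition state.

Lengths are one way to see how far a bond has come; bond orders are another. A word on definitions: the bond orders are of Wiberg's kind, in the IAO basis and the charges are IAO charges, at B3LYP-D3(BJ)/def2-SVP. Counted this way, C2-O4 has made 65% of its change in bond order at the transition state, and C5-O4 has made 78% of its change in bond order. For the carbon-carbon bond, C2-C8 has made 46% of its change in bond order. The remaining link of the ring shows a C8-C5 bond order of 1.94. Over the set, the three forming and breaking bonds have made 63% of their change in bond order on average. As to where the saddle point lies on the path, the blind forecast that the transition state would be late holds: the saddle point is late.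

You may also ask where the charge goes. On the oxygen that moves, the calculation finds -0.46 e on O4 at the reactant end of the path and -0.56 e on O4 at the transition state. The carbon that receives it carries 0.41 e on C2 at the reactant end of the path and 0.54 e on C2 at the transition state.

That leaves the energies, which you asked about at the start. The convention is this: what follows is electronic energy at M06-2X/def2-TZVP on geometries from B3LYP-D3(BJ)/def2-SVP in the gas phase wherever nothing else is named, with each barrier counted from the minimum at the reactant end of the path. Between the two ends lies a 29.3 kcal/mol reaction energy in electronic energy between the minima at the two ends of the path at M06-2X/def2-TZVP//B3LYP-D3(BJ)/def2-SVP in the gas phase. Two other levels can be set beside the main one. One of them yields a barrier in electronic energy above the minimum at the reactant end of the path at B3LYP-D3(BJ)/def2-SVP in the gas phase that comes to 98.7 kcal/mol. The other yields a barrier in electronic energy above the minimum at the reactant end of the path at ωB97M-V/def2-TZVP//B3LYP-D3(BJ)/def2-SVP in the gas phase that comes to 96.0 kcal/mol. The climb you asked for is a barrier in electronic energy above the minimum at the reactant end of the path at M06-2X/def2-TZVP//B3LYP-D3(BJ)/def2-SVP in the gas phase that comes to 98.2 kcal/mol. Against that number, the blind forecast of 52.0 kcal/mol for the barrier in electronic energy above the minimum at the reactant end of the path at M06-2X/def2-TZVP//B3LYP-D3(BJ)/def2-SVP in the gas phase lies 46.2 kcal/mol under the calculated value.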